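How much energy does the one step drawn below demand? Take a good look at the structures before you answer, and read the labels with care:

`[C@]12(CC)O[C@]3(C[C@H](c4c([C@@H](C1)C3)cccc4)C2)[N:1](CCC[CH2:7][Br:8])CC#C>>C(#C)C[N+:1]1([C@@]23O[C@@]4(CC)C[C@@H](C2)c2c(cccc2)[C@@H](C3)C4)CCC[CH2:7]1.[Br-:8]`

This is a cyclisation in which an amine drives out bromide from its own chain.

Which bonds have to change? N1-C7 forms and C7-Br8 breaks, and those are the only two on your list. What sits on the reacting atoms? In the reactant, N1 carries three carbon groups: a four-carbon chain that ends in C7, a three-carbon arm that ends in a carbon-carbon triple bond, and a carbon of the polycyclic frame, and that frame carbon also bears the ring oxygen. C7 is a methylene end, with Br8 on it. In the product, N1 carries four carbon groups and a formal positive charge, and Br8 is a bromide anion. The new ring has five atoms.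

Now to the saddle point. How long are the two reacting bonds there? Your reference for the bond that breaks is a C7-Br8 distance of 1.96 Å in the path's first minimum. Next to that, the calculation has 1.98 Å for N1-C7 and 2.60 Å for C7-Br8 at the saddle. For the finished bond you have N1-C7 of length 1.54 Å in the path's last minimum.

And what are the bond orders? One note on them: the bond orders are Wiberg values, by GFN2-xTB. The two bonds carry a bond order of 0.39 for N1-C7 in the transition structure and a bond order of 0.47 for C7-Br8.

So what does all this cost? The origin of both geometries and energies is a neural network potential, OrbMol v2. For what comes now, gas-phase free energy (low modes treated after Grimme, at 298 K and 1 atm) is meant, counted from the minimum on the reactant side, unless noted. This step carries a barrier of 28.9 kcal/mol. And where does it finish? The computation gives a 12.9 kcal/mol reaction energy, from the first minimum to the last, with the products still together as an ion pair. The path began from a single starting conformer. The potential imitates ωB97M-V/def2-TZVPD. The reaction energy is uphill only because nothing solvates the ions in the gas phase: in a polar solvent such a ring closure runs downhill, to the ammonium salt.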